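I start with what is drawn. A phenyl ring sits on the nitrile carbon of one partner, and a methylene group carrying a pyridine ring sits on the inner alkyne carbon of the other. I write the step down: `c1ccc([C:9]#[N+:6][S-:1])cc1.c1cncc(C[C:7]#[CH:5])c1>>c1ccc(-[c:9]2[n:6][s:1][cH:5][c:7]2Cc2cccnc2)cc1`. C9 bears the phenyl ring and is tied to N6 by a triple bond. N6 bears S1, and S1 carries the formal negative charge. C7 bears the methylene group. C5 is the alkyne end and bears one hydrogen. Two bonds must form: C9-C7 and S1-C5. The product holds a five-membered ring.

The step drawn here, read from left to right, is a 1,3-dipolar cycloaddition of a nitrile sulfide to an alkyne.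

What should I make of the height of this step? The forecaster reasoned that a very unstable dipole with a small frontier orbital gap should react over a low barrier. The forecaster thought the phenyl ring would temper the dipole slightly. It judged the alkyne to be essentially unactivated. The forecaster expected a strongly negative reaction energy. It reasoned that two pi bonds would give way to two sigma bonds and that a reactive dipole would be consumed. It also expected an aromatic heterocycle to be created.

Now I need a number, and I fix its terms. The setting, unless another is named: electronic energy, ωB97M-V/def2-TZVP//B3LYP-D3(BJ)/def2-SVP, the gas phase, with a barrier measured from the separated molecules. The calculation gives an 8.6 kcal/mol barrier in electronic energy above the separated molecules at ωB97M-V/def2-TZVP//B3LYP-D3(BJ)/def2-SVP in the gas phase. The blind forecast of 11.0 kcal/mol for the barrier in electronic energy above the separated molecules at ωB97M-V/def2-TZVP//B3LYP-D3(BJ)/def2-SVP in the gas phase turned out 2.4 kcal/mol too high.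

That is one saddle point, and I can quote it in several kinds of energy. I take zero-point energy next. Here I have a 9.4 kcal/mol barrier in electronic energy with zero-point energy above the separated molecules at ωB97M-V/def2-TZVP//B3LYP-D3(BJ)/def2-SVP in the gas phase. At B3LYP-D3(BJ)/def2-SVP in the gas phase, electronic energy with zero-point energy in place of electronic energy moves the barrier, counted from the separated molecules, by 0.8 kcal/mol: the two values count as about the same.

On to enthalpy. The step shows a 9.0 kcal/mol barrier in enthalpy above the separated molecules at ωB97M-V/def2-TZVP//B3LYP-D3(BJ)/def2-SVP in the gas phase. At B3LYP-D3(BJ)/def2-SVP in the gas phase, enthalpy in place of electronic energy moves the barrier, counted from the separated molecules, by 0.4 kcal/mol: the two values count as about the same.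

Free energy is the next stop. Its activation value is the gap between the saddle point and the starting molecules in their chosen standard state, and it is the quantity a rate depends on. For this step I write down a 23.2 kcal/mol barrier in free energy (harmonic, 1 atm) above the separated molecules at ωB97M-V/def2-TZVP//B3LYP-D3(BJ)/def2-SVP in the gas phase. At B3LYP-D3(BJ)/def2-SVP in the gas phase, free energy (harmonic, 1 atm) in place of electronic energy raises the barrier, counted from the separated molecules, by 14.6 kcal/mol.

Now the treatment of low modes. I take a 23.7 kcal/mol barrier in free energy (low modes after Grimme, 1 atm) above the separated molecules at ωB97M-V/def2-TZVP//B3LYP-D3(BJ)/def2-SVP in the gas phase.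

The standard state is my last switch. With the harmonic treatment I get a 21.3 kcal/mol barrier in free energy (harmonic, 1 M) above the separated molecules at ωB97M-V/def2-TZVP//B3LYP-D3(BJ)/def2-SVP in the gas phase. With the low modes treated the other way I note a 21.8 kcal/mol barrier in free energy (low modes after Grimme, 1 M) above the separated molecules at ωB97M-V/def2-TZVP//B3LYP-D3(BJ)/def2-SVP in the gas phase.

That settles the climb. Where does the step lead? I begin with a reaction energy that comes to -75.3 kcal/mol in electronic energy between the minima at the two ends of the path at ωB97M-V/def2-TZVP//B3LYP-D3(BJ)/def2-SVP in the gas phase. Beside it stands a reaction energy that comes to -66.4 kcal/mol in electronic energy between the minima at the two ends of the path at B3LYP-D3(BJ)/def2-SVP in the gas phase. Last comes a reaction energy that comes to -85.6 kcal/mol in electronic energy between the separate, relaxed molecules of the two sides at ωB97M-V/def2-TZVP//B3LYP-D3(BJ)/def2-SVP in the gas phase. The blind forecast of -78.0 kcal/mol for the reaction energy in electronic energy between the separate, relaxed molecules of the two sides at ωB97M-V/def2-TZVP//B3LYP-D3(BJ)/def2-SVP in the gas phase turned out 7.6 kcal/mol too high.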